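The step is drawn as `N#C[C:8]1=[C:5](Br)[C@@H:1]2O[C@H:7]1[CH:9]=[CH:2]2>>N#C[c:8]1[c:5](Br)[cH:1]o[cH:7]1.[CH:2]#[CH:9]`. The cyano group stands on C8 and the bromine on C5, and these two carbons share a ring double bond. C5 is joined to C1, and C8 is joined to C7. The oxygen links C1 and C7, and the two-carbon unit of C2 and C9 links them as well, through a second double bond. The bonds that must break are C1-C2 and C7-C9, and each has one end next to a substituted carbon. Neither the cyano group nor the bromine sits on an atom of these two bonds. On the product side stand `N#Cc1cocc1Br` and `C#C`.

As drawn, from left to right, this step is a retro-Diels-Alder loss of an alkyne from a 7-oxanorbornadiene to a furan.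

From the structures one would expect a relatively accessible cleavage, since the forward addition of an alkyne to a furan was thought to be weakly driven. The forecaster reasoned that the gain of the furan ring should push the same way. It expected the new pi bond of the departing alkyne to work against the cleavage. The forecaster thought the bromine and the cyano group would give the saddle point little direct electronic help. For the overall energy, the forecaster reasoned that two carbon-carbon single bonds would be traded for the furan ring and one extra pi bond, and it expected the products to end somewhat above the reactant.

What follows is electronic energy at ωB97M-V/def2-TZVP on geometries from B3LYP-D3(BJ)/def2-SVP in the gas phase, with each barrier counted from the reactant at its lowest located minimum, wherever nothing else is named. The saddle point of this step stands at a barrier that comes to 43.3 kcal/mol in electronic energy above the reactant at its lowest located minimum at ωB97M-V/def2-TZVP//B3LYP-D3(BJ)/def2-SVP in the gas phase. On the height of the climb, the blind forecast of 32.0 kcal/mol for the barrier in electronic energy above the reactant at its lowest located minimum at ωB97M-V/def2-TZVP//B3LYP-D3(BJ)/def2-SVP in the gas phase proved 11.3 kcal/mol too low. Another starting point gives a barrier that comes to 43.3 kcal/mol in electronic energy above the minimum at the reactant end of the path at ωB97M-V/def2-TZVP//B3LYP-D3(BJ)/def2-SVP in the gas phase.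

The next question is what the choice of method does on unchanged geometries. With the saddle point and the minima on both sides kept as optimised at B3LYP-D3(BJ)/def2-SVP, the barrier in electronic energy above the reactant at its lowest located minimum in the gas phase comes to 39.2 kcal/mol at B3LYP-D3(BJ)/def2-SVP, 41.4 kcal/mol at B3LYP/6-31G(d), 37.5 kcal/mol at B3LYP-D3(BJ)/def2-TZVP, 44.8 kcal/mol at PBE0-D3(BJ)/def2-SVP and 43.3 kcal/mol at ωB97M-V/def2-TZVP. Step by step, from B3LYP-D3(BJ)/def2-SVP to B3LYP/6-31G(d)//B3LYP-D3(BJ)/def2-SVP the barrier, counted from the reactant at its lowest located minimum, rises by 2.2 kcal/mol; both barriers are in electronic energy in the gas phase. In the other direction, from B3LYP-D3(BJ)/def2-SVP to B3LYP-D3(BJ)/def2-TZVP//B3LYP-D3(BJ)/def2-SVP the barrier, counted from the reactant at its lowest located minimum, falls by 1.7 kcal/mol; both barriers are in electronic energy in the gas phase. Finally among the methods, from B3LYP-D3(BJ)/def2-SVP to PBE0-D3(BJ)/def2-SVP//B3LYP-D3(BJ)/def2-SVP the barrier, counted from the reactant at its lowest located minimum, rises by 5.6 kcal/mol; both barriers are in electronic energy in the gas phase.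

Two solvents, each in two continuum models, come last. Going from the gas phase to a conductor-like polarizable continuum model of acetonitrile at B3LYP-D3(BJ)/def2-SVP, in electronic energy, moves the barrier, counted from the reactant at its lowest located minimum, by 0.1 kcal/mol: the two values count as about the same. Next, going from the gas phase to the SMD (solvation model based on density) continuum model of acetonitrile at B3LYP-D3(BJ)/def2-SVP, in electronic energy, raises the barrier, counted from the reactant at its lowest located minimum, by 1.1 kcal/mol. For the other solvent, going from the gas phase to a conductor-like polarizable continuum model of toluene at B3LYP-D3(BJ)/def2-SVP, in electronic energy, moves the barrier, counted from the reactant at its lowest located minimum, by 0.1 kcal/mol: the two values count as about the same. Lastly, going from the gas phase to the SMD (solvation model based on density) continuum model of toluene at B3LYP-D3(BJ)/def2-SVP, in electronic energy, raises the barrier, counted from the reactant at its lowest located minimum, by 1.6 kcal/mol.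

The path ends at a reaction energy of 16.8 kcal/mol in electronic energy between the minima at the two ends of the path at ωB97M-V/def2-TZVP//B3LYP-D3(BJ)/def2-SVP in the gas phase. The geometry's own method gives a reaction energy of 15.4 kcal/mol in electronic energy between the minima at the two ends of the path at B3LYP-D3(BJ)/def2-SVP in the gas phase. The separated products give a reaction energy of 19.4 kcal/mol in electronic energy between the separate, relaxed molecules of the two sides at ωB97M-V/def2-TZVP//B3LYP-D3(BJ)/def2-SVP in the gas phase. The blind forecast of 8.0 kcal/mol for the reaction energy in electronic energy between the separate, relaxed molecules of the two sides at ωB97M-V/def2-TZVP//B3LYP-D3(BJ)/def2-SVP in the gas phase proved 11.4 kcal/mol too low.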